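On seeing the two structures, the forecaster thought of a cycloaddition in which a three-atom unit adds across a triple bond in one go. To fix the names, partner A is `CC(=O)[C:9]#[N+:2][O-:6]`, which bears N2, O6 and C9, and partner B is `[CH:8]#[C:7]C(=O)OCC`, which bears C7 and C8. As drawn, the carbon-nitrogen-oxygen chain of partner A carries an acetyl group on C9, and the alkyne of partner B carries an ethyl ester on C7 and nothing but hydrogen on C8. In the product `CCOC(=O)[c:7]1[cH:8][c:9](C(C)=O)[n:2][o:6]1` these atoms are joined into a ring of five: C9-C8 forms and O6-C7 forms, and what was a linear chain and a linear alkyne is now an isoxazole with the acetyl group and the ester on opposite sides of the ring oxygen and nitrogen.

The forecaster reasoned that both partners carry electron-withdrawing groups, so the pairing of their frontier orbitals should be somewhat poorer than for plain partners. It expected the barrier to be raised a little by that. The forecaster argued that the open end of the alkyne and the compact, linear chain should keep the cost of the approach small. It also assumed that counting from the pre-reactive complex would add something to the climb compared with counting from free molecules. For the geometry, the forecaster pictured the carbon-carbon contact as the tighter of the two, since the unsubstituted alkyne carbon was thought to carry the larger orbital coefficient and to be open to attack. The oxygen-carbon contact was expected to be the longer one. Finally, the forecaster reasoned that a reaction releasing so much energy should reach its saddle point while the new bonds were still long and the two partners only slightly bent.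

Now to the geometry of the optimised saddle point, where the reacting atoms form a ring of five atoms. The carbon-carbon contact comes out as C9-C8 at 2.12 Å at the transition state. The forecast of 2.20 Å for C9-C8 came out 0.08 Å too long, which counts as a hit. At the other end of the chain the structure has O6-C7 at 2.65 Å. On that distance, the forecast of 2.45 Å for O6-C7 came out 0.20 Å too short. For scale, the finished ring shows C9-C8 at 1.42 Å at the product end of the path and O6-C7 at 1.35 Å. The motion across the top is a single imaginary frequency of 394i cm-1, and C9-C8 makes up 82% of the stretching of the two forming bonds in the imaginary mode.

How much bonding is there at this point? A word on definitions: the charges are IAO charges and the bond orders are of Wiberg's kind, in the IAO basis, at B3LYP-D3(BJ)/def2-SVP. By that count, C9-C8 stands at 22% of its change in bond order at the transition state, and O6-C7 stands at 11% of its change in bond order. On average the two forming bonds stand at 16% of their change in bond order. The triple bond of the alkyne is still recognisable, with C8-C7 with a bond order of 2.60. Concerning where the saddle point sits on the path, the blind forecast that the transition state would be early holds: this is an early transition state.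

What remains is the height of the climb and what it is made of. For the energies, energies are given in electronic energy at PBE0-D3(BJ)/def2-TZVP//B3LYP-D3(BJ)/def2-SVP in the gas phase, unless something else is named, and a barrier is counted from the complex of the two partners. Splitting the saddle point into its two bent molecules, the 13.4 kcal/mol of electronic energy to distort partner A, the 3.0 kcal/mol of electronic energy to distort partner B and the electronic interaction energy of -12.5 kcal/mol between them add up to the barrier of 3.9 kcal/mol in electronic energy above the separated molecules at B3LYP-D3(BJ)/def2-SVP in the gas phase. Bending the chain is the main expense, because the electronic distortion energy of partner A at B3LYP-D3(BJ)/def2-SVP in the gas phase, 13.4 kcal/mol, is larger than that of partner B, 3.0 kcal/mol. The ring closure itself comes with a -86.7 kcal/mol reaction energy in electronic energy between the minima at the two ends of the path at PBE0-D3(BJ)/def2-TZVP//B3LYP-D3(BJ)/def2-SVP in the gas phase. From the complex, the calculation finds a barrier of 10.0 kcal/mol in electronic energy above the complex of the two partners at PBE0-D3(BJ)/def2-TZVP//B3LYP-D3(BJ)/def2-SVP in the gas phase. The blind forecast of 14.0 kcal/mol for the barrier in electronic energy above the complex of the two partners at PBE0-D3(BJ)/def2-TZVP//B3LYP-D3(BJ)/def2-SVP in the gas phase came out 4.0 kcal/mol too high.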